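The bonds to be made and broken can be read by their atom labels in the reaction as drawn: `C[CH:1](C)[C:7](C)(C)[O:6][CH:8]=[O:4]>>C[C:1](C)=[C:7](C)C.[O:6]=[CH:8][OH:4]`. As drawn, from left to right, this step is an ester pyrolysis (syn elimination of an acid from a carboxylic or carbonic ester).

The reactant is the formate ester of a tertiary alcohol, open-chain, with no ring and no formal charge as drawn. Its carbon skeleton has six carbons and is joined through O6 to the formyl carbon C8. C7 bears two methyl groups, C1 and O6, and it carries no hydrogen. Its neighbour C1 bears two methyl groups, C7 and one hydrogen, H1. C8 bears its own hydrogen, a double bond to O4 and a single bond to O6.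

H1-C1 breaks and H1-O4 forms, which carries that hydrogen from the carbon skeleton over to the formyl oxygen. C7-O6 breaks, and that cuts the ester away from the skeleton. C1-C7 rises to a double bond. In the formyl unit the two oxygens trade roles: O6-C8 rises to a double bond and C8-O4 drops to a single bond. The four methyl groups and the hydrogen on C8 stay where they are drawn. At the saddle point the reacting atoms form a ring of six atoms: C1, H1, O4, C8, O6 and C7.

Two molecules come out. One is the alkene `C[C:1](C)=[C:7](C)C`, with a new double bond between C1 and C7, each of which now bears two methyl groups. The other is formic acid `[O:6]=[CH:8][OH:4]`, in which O4 now bears the former H1 and O6 is the carbonyl oxygen.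

On geometries from B3LYP-D3(BJ)/def2-SVP throughout: electronic energies in the gas phase, with barriers from the reactant at its lowest located minimum. 49.2 kcal/mol at M06-2X/def2-TZVP, 46.0 kcal/mol at ωB97M-V/def2-TZVP: this step's barrier moves by -3.2 kcal/mol between the two. The 151 steps of its class computed alike show -2.5 kcal/mol in the median for that change, eight of ten between -2.8 kcal/mol and -1.5 kcal/mol: this step lies under the lower end of that span. The barrier at M06-2X/def2-TZVP with the class's median added came within 1.0 kcal/mol of the barrier at ωB97M-V/def2-TZVP in eight of ten or more of these steps: allow for as much on a next step of the class. For this step too the sum came within the allowance: 46.7 kcal/mol, 0.7 kcal/mol from its barrier at ωB97M-V/def2-TZVP; that allowance is the span's longer side: a step can lie beyond the nearer end of the span and within the allowance; with nothing added the two barriers lie 3.2 kcal/mol apart; this step is itself among the 151 steps counted.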